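Let us put both members on the board and read them before we touch any energy. The amino member runs `C/[CH:6]=[CH:3]\N.N=[C:9]=[O:4]>>[H]/N=[C:9]1/[O:4][CH:3](N)[CH:6]1C`, and the hydroxy member runs `C/[CH:6]=[CH:3]\O.N=[C:9]=[O:4]>>[H]/N=[C:9]1/[O:4][CH:3](O)[CH:6]1C`. The partner `N=[C:9]=[O:4]` is common to both. The one thing we change is the group on C3, and C6 carries the methyl group in both members. So the varied group sits directly on an atom that takes a new bond, with O4 as its new neighbour. C6-C9 forms and C3-O4 forms. C3-C6 drops to a single bond, and C9-O4 drops to a single bond. The drawn product has a ring of four atoms: C3, O4, C9 and C6.

What should swapping that one group do? From the structures one would expect the group on C3 to push electron density onto C6 for the attack on C9. The forecaster argued that nitrogen would donate better than oxygen because its lone pair would lie higher in energy. The forecaster thought that positive charge at C3 would sit better beside the amino group than beside the hydroxy group. The forecaster concluded that the amino member would have the lower barrier and guessed a size for the gap between the two.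

Unless something else is named, an energy here is an electronic energy at ωB97M-V/def2-TZVP on geometries from B3LYP-D3(BJ)/def2-SVP in the gas phase, and a barrier is counted from the complex of the two partners. As to the ordering of the two members, the blind forecast that the amino member would have the lower barrier holds: the barrier in electronic energy above the complex of the two partners at ωB97M-V/def2-TZVP//B3LYP-D3(BJ)/def2-SVP in the gas phase for the amino member, 35.9 kcal/mol, is lower than that for the hydroxy member, 46.8 kcal/mol. The blind forecast of 7.0 kcal/mol for the gap by which the amino member would lie below the other, both barriers taken in electronic energy above the complex of the two partners at ωB97M-V/def2-TZVP//B3LYP-D3(BJ)/def2-SVP in the gas phase, came out 3.9 kcal/mol too small. In the calculation, the barrier in electronic energy above the complex of the two partners at ωB97M-V/def2-TZVP//B3LYP-D3(BJ)/def2-SVP in the gas phase of the hydroxy member lies 10.9 kcal/mol above that of the amino member.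

Now we look inside the two transition states. By bond order is meant the Wiberg bond order in the IAO basis, at B3LYP-D3(BJ)/def2-SVP. We begin with C6-C9, at the carbon beside the one that carries the varied group. The share of its change in bond order that C6-C9 has made at the transition state of the hydroxy member, 63%, is smaller than that at the transition state of the amino member, 72%. Then we move to the varied carbon itself and its bond C3-O4, where the two members are about the same in the mean share of their change in bond order that the two forming bonds have made and the share of its change in bond order that C3-O4 has made, all at the transition state. Within each member, at the transition state of the amino member, C6-C9 is further along than C3-O4, and C6-C9 is further along than C3-O4 at the transition state of the hydroxy member.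

How evenly do the two new bonds come in? The synchronicity at the transition state of the amino member, 0.30, is smaller than that at the transition state of the hydroxy member, 0.42. And where on the path do we stand? Here the transition state is central in both members. Where does the step end? The reaction energy in electronic energy between the minima at the two ends of the path at ωB97M-V/def2-TZVP//B3LYP-D3(BJ)/def2-SVP in the gas phase for the hydroxy member, 3.6 kcal/mol, is lower than that for the amino member, 5.2 kcal/mol.

One more pair of energies goes on the board. The amino member has a barrier for the amino member of 37.0 kcal/mol in electronic energy above the complex of the two partners at B3LYP-D3(BJ)/def2-SVP in the gas phase. The hydroxy member has a barrier for the hydroxy member of 45.8 kcal/mol in electronic energy above the complex of the two partners at B3LYP-D3(BJ)/def2-SVP in the gas phase.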